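The bonds to be made and broken in `CO[B:1](OC)[CH2:3]/[CH:6]=[CH:9]\C.C[CH:7]=[O:8]>>CO[B:1](OC)[O:8][C@H:7](C)[C@@H:9](C)[CH:6]=[CH2:3]` are these: C9-C7 forms, B1-O8 forms, and C3-B1 breaks. The step drawn here, read from left to right, is an allylboration of an aldehyde. The boron compound carries two methoxy groups on B1 beside the methylene carbon C3. C3 is joined to C6, and a double bond links C6 to C9, which bears a methyl group and a hydrogen; as drawn, that methyl group and C3 stand cis across the double bond. The aldehyde is acetaldehyde: its carbon C7 bears a methyl group and a hydrogen and is double-bonded to O8. At the saddle point the reacting atoms B1, C3, C6, C9, C7 and O8 form a ring of six atoms, a boat. In the product, O8 links B1 to C7, and boron holds three oxygen atoms. C9-C6 drops to a single bond, C6-C3 rises to a double bond, giving a terminal vinyl group on C9, and O8-C7 drops to a single bond. C7 and C9 are now stereocentres, each drawn with a defined configuration. Electronic energies in the gas phase, barriers from the separated molecules; both levels on geometries from B3LYP-D3(BJ)/def2-SVP. At B3LYP/def2-SVP this step's barrier is 13.3 kcal/mol, at B3LYP-D3(BJ)/def2-SVP 4.8 kcal/mol: a move by -8.5 kcal/mol. The 56 steps of its class computed alike show -9.2 kcal/mol in the median for that change, eight of ten between -10.1 kcal/mol and -7.9 kcal/mol: this step lies inside that span. Add the class's median to a barrier at B3LYP/def2-SVP: in eight of ten or more of these steps the sum lay within 1.3 kcal/mol of the barrier at B3LYP-D3(BJ)/def2-SVP; on a next step of the class allow for as much. With nothing added this step's barriers at B3LYP/def2-SVP and at B3LYP-D3(BJ)/def2-SVP lie 8.5 kcal/mol apart; the class's median added gives a sum of 4.1 kcal/mol, 0.7 kcal/mol away: within the allowance. This step belongs to the 56 steps counted.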